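For this reaction, `C[C@@H:4]1[CH:9]=[C:3](Oc2ccccc2)[CH2:8][S:1]1(=O)=O>>C/[CH:4]=[CH:9]/[C:3](Oc1ccccc1)=[CH2:8].O=[S:1]=O`, how high is the barrier and what does the transition state look like?

Let us start where anyone with only the drawing would start. On seeing these structures, the forecaster thought of a single event: both carbon-sulfur bonds would break in one transition state and the sulfur would leave with its two oxygens.

Now read the drawing slowly with that thought in mind. The ring has five members, which run S1, C4, C9, C3, C8 and back to S1. S1 carries two oxygens, C4 carries a methyl group, C3 carries a phenoxy group, and C8 is a methylene. C9 and C3 share the ring's double bond. On the right of the arrow, sulfur dioxide stands alone, and the four carbons form an open chain that keeps the methyl group on C4 and the phenoxy group on C3. C4-S1 breaks and C8-S1 breaks. C4-C9 rises to a double bond, C3-C8 rises to a double bond, and C9-C3 drops to a single bond. The phenyl ring stays as drawn on both sides.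

The step drawn here, read from left to right, is a cheletropic loss of sulfur dioxide from a 3-sulfolene to a diene.

The bonds to watch are C4-S1 and C8-S1, and the questions are how high the top of the path lies, how stretched these two bonds are there, and where on the path that top stands. The forecaster reasoned that the methyl group on C4 would make C4-S1 the weaker of the two bonds to sulfur. C4-S1 should therefore be the longer of the pair at the saddle point. The forecaster argued that the phenoxy group would feed the emerging C3-C8 double bond and would help C8-S1 along somewhat. For the height, the forecaster reasoned that the driving force would come largely from the conjugated diene and the very stable sulfur dioxide. It expected the methyl and phenoxy groups to bring the barrier slightly below that of the unsubstituted ring. The forecaster concluded that the transition state would lie roughly midway along the path, since both bonds would be only partly severed.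

Now for the calculation: what follows is enthalpy at ωB97M-V/def2-TZVP on geometries from B3LYP-D3(BJ)/def2-SVP in the gas phase wherever nothing else is named, with each barrier counted from the minimum at the reactant end of the path.

Take the step as a whole, which carries a 10.3 kcal/mol reaction energy in enthalpy between the minima at the two ends of the path at ωB97M-V/def2-TZVP//B3LYP-D3(BJ)/def2-SVP in the gas phase. The climb itself comes out as a barrier of 28.9 kcal/mol in enthalpy above the minimum at the reactant end of the path at ωB97M-V/def2-TZVP//B3LYP-D3(BJ)/def2-SVP in the gas phase. The blind forecast of 31.0 kcal/mol for the barrier in enthalpy above the minimum at the reactant end of the path at ωB97M-V/def2-TZVP//B3LYP-D3(BJ)/def2-SVP in the gas phase lies 2.1 kcal/mol over the calculated value.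

Next come the two bonds to sulfur. The optimised ring starts with C4-S1 at 1.86 Å at the reactant end of the path and C8-S1 at 1.83 Å. Turning to the top of the path, the calculation shows C4-S1 at 2.43 Å at the transition state. The forecast of 2.48 Å for C4-S1 is 0.05 Å longer than the calculated value and counts as a hit. The other bond to sulfur appears as C8-S1 at 2.06 Å. The forecast of 2.32 Å for C8-S1 is 0.26 Å longer than the calculated value.

Lengths are one measure, and the electrons offer another. The bond orders are of Wiberg's kind, in the IAO basis and the charges are IAO charges, at B3LYP-D3(BJ)/def2-SVP. The sulfur atom appears as S1 with a charge of 1.90 e at the reactant end of the path and then as S1 with a charge of 1.53 e at the transition state. Along the carbon skeleton, the computed structure has C4-C9 with a bond order of 1.38, C3-C8 with a bond order of 1.19 and C9-C3 with a bond order of 1.45.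

How far have the two breaking bonds come? The bond order of C8-S1 at the transition state, 0.53, is larger than that of C4-S1, 0.30. C4-S1 has covered 60% of the way to its product bond order at the transition state, and C8-S1 has covered 33% of the way to its product bond order. At the transition state, C4-S1 is further along than C8-S1. The two breaking bonds have made 47% of their change in bond order on average at the transition state, and the calculation assigns the step a synchronicity of 0.72 at the transition state. Along the path the bonds change in one stage.

As for where the top stands on the path, the blind forecast that the transition state would be central holds: this is a central transition state.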